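I start with what the forecaster could see. It had the two structures, the list of bonds that change, the level and the medium. It had no energy, no length and no bond order from the calculation. I put myself in the same seat and read the structures.

The reactant is `C[C:4](/[CH:3]=[CH:6]/O)=[CH:1]\N`. Four carbons run in a chain: C1, C4, C3, C6. C1 carries the amino group. C6 carries the hydroxy group. C4 carries the methyl group. Two double bonds are drawn, one at each end of the chain. The product is `C[C:4]1=[CH:3][C@@H:6](O)[C@@H:1]1N`. Here the same four carbons make a ring of four. So the two chain ends must meet. C6-C1 forms. C4-C1 drops to a single bond. C6-C3 drops to a single bond as well. C4-C3 rises to a double bond. Nothing breaks as drawn. Two double bonds go in, one double bond and one new single bond come out.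

Now the forecaster's reasoning. The forecaster reasoned that closing a conjugated diene to a four-membered ring should cost energy. It reasoned that the conjugation of the diene would be given up. The forecaster argued that the amino group and the hydroxy group would each be conjugated with a double bond in the reactant. It thought that this stabilization would vanish once both groups stand on saturated ring carbons. From that the forecaster expected a barrier above that of an unsubstituted diene closure. It also inferred that the transition state should look like the product, with the ends of the chain already close. So a late saddle point was guessed, and a length for the new bond was guessed along with it.

I turn to the calculation, geometry before energy. The saddle point found has a single imaginary frequency of 421i cm-1, and the reacting atoms form a ring of four atoms. The ends of the chain come next. The calculation puts C6-C1 at 2.08 Å at the transition state, and then C6-C1 at 1.58 Å at the product end of the path.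

How far have the bonds gone? A convention is needed here: by bond order is meant the Wiberg bond order in the IAO basis, by charge the IAO charge. The calculation gives a bond order of 0.51 for C6-C1 at the transition state. Around the ring it gives a bond order of 1.21 for C4-C1, a bond order of 1.58 for C4-C3 and a bond order of 1.25 for C6-C3. As a share of the way, C6-C1 has made 52% of its change in bond order. As for the course of the path, along the path the bonds change in one stage.

Does charge build up at the two ends? The calculation gives C1 with a charge of -0.05 e at the reactant end of the path and C6 with a charge of 0.06 e. At the saddle point it gives C1 with a charge of -0.05 e at the transition state and C6 with a charge of 0.04 e.

Now I need energies, and a second convention: energies are given in electronic energy at B3LYP-D3(BJ)/def2-SVP in the gas phase, unless something else is named, and a barrier is counted from the minimum at the reactant end of the path. The calculation gives a barrier of 33.7 kcal/mol in electronic energy above the minimum at the reactant end of the path at B3LYP-D3(BJ)/def2-SVP in the gas phase. I check the other functionals on that geometry: the same saddle point gives a barrier in electronic energy above the minimum at the reactant end of the path in the gas phase of 34.5 kcal/mol at M06-2X/def2-TZVP, 33.1 kcal/mol at ωB97M-V/def2-TZVP and 33.7 kcal/mol at B3LYP-D3(BJ)/def2-SVP. For the whole step the calculation gives a reaction energy of 16.0 kcal/mol in electronic energy between the minima at the two ends of the path at B3LYP-D3(BJ)/def2-SVP in the gas phase.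

I go through the guesses one at a time. On the new bond: the blind forecast of 2.12 Å for C6-C1 at the transition state came out 0.04 Å too long, which counts as a hit. On where the saddle point lies along the path: the blind forecast that the transition state would be late does not hold: the saddle point is central. On the height of the climb: the blind forecast of 42.0 kcal/mol for the barrier in electronic energy above the minimum at the reactant end of the path at B3LYP-D3(BJ)/def2-SVP in the gas phase came out 8.3 kcal/mol too high.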